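This case concerns one pair of rival ring closures from the same two molecules. One molecule is `C[C:4]#[N+:6][CH2-:1]`: C4 carries a methyl group and is linked through N6 to C1, a methylene end with a formal negative charge, while N6 has a formal positive charge. The other is `C[C:3](C)=[CH:5]CC#N`: the alkene carbon C3 carries two methyl groups, and its partner C5 carries one hydrogen and a methylene group that ends in a cyano group. C4 and C1 are the two ends that can reach the alkene, and C3 and C5 are the two places where they can bond.

The fork is a question of pairing. On the methyl-bearing carbon at substituted carbon path, `C[C:4]#[N+:6][CH2-:1].C[C:3](C)=[CH:5]CC#N>>C[C:4]1=[N:6][CH2:1][C@H:5](CC#N)[C:3]1(C)C`, C4-C3 and C1-C5 form. On the methyl-bearing carbon at unsubstituted carbon path, `C[C:4]#[N+:6][CH2-:1].C[C:3](C)=[CH:5]CC#N>>C[C:4]1=[N:6][CH2:1][C:3](C)(C)[C@H:5]1CC#N`, C4-C5 and C1-C3 form. The alkene bond C3-C5 drops to a single bond and the triple bond C4-N6 to a double bond in each case. Each product is a five-membered ring holding one nitrogen, `CC1=NC[C@H](CC#N)C1(C)C` in the one case and `CC1=NCC(C)(C)[C@H]1CC#N` in the other. In the former, the ring carbon bearing the methyl group is bonded to the carbon with two methyl groups; in the latter, that ring carbon is bonded to the carbon with the cyano-bearing chain.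

The forecaster reasoned that C1 would be the strongly nucleophilic end and C4 the electrophilic end, which is probably mistaken, as the nucleophilic end of a simple nitrile ylide is usually its nitrile carbon, here C4. It reasoned that the cyano group would stand too far from the double bond to steer the pairing strongly. The forecaster argued that the filled orbital of the dipole should meet the empty orbital of the alkene, and that this empty orbital should be polarised toward C3. On the forecaster's premise about the two ends, that pairing would bring C1 to C3 and C4 to C5. The forecaster thought that the small C1 should be the end to bond to the carbon with two methyl groups. The forecaster reasoned that joining C4 to C3 would tie two heavily substituted carbons to each other. The forecaster expected that the methyl-bearing carbon at unsubstituted carbon path would have the lower barrier.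

Here the level is ωB97M-V/def2-TZVP//B3LYP-D3(BJ)/def2-SVP in the gas phase, energies are told in electronic energy and a barrier is measured from the separated molecules, save where something else is named. The blind forecast that the methyl-bearing carbon at unsubstituted carbon path would have the lower barrier does not hold: the barrier in electronic energy above the separated molecules at ωB97M-V/def2-TZVP//B3LYP-D3(BJ)/def2-SVP in the gas phase on the methyl-bearing carbon at unsubstituted carbon path, 7.1 kcal/mol, and that on the methyl-bearing carbon at substituted carbon path, 6.4 kcal/mol, are about the same.

The bonds being made are the next thing to look at, pair by pair. By bond order is meant the Wiberg bond order in the IAO basis, by charge the IAO charge, at B3LYP-D3(BJ)/def2-SVP. C4-C3 has covered 26% of the way to its product bond order at the transition state of the methyl-bearing carbon at substituted carbon path, and C1-C5 has covered 24% of the way to its product bond order. At the transition state of the methyl-bearing carbon at substituted carbon path, C4-C3 and C1-C5 are about equally far along. The rival pairing can be read in the same way. C4-C5 has covered 24% of the way to its product bond order at the transition state of the methyl-bearing carbon at unsubstituted carbon path, and C1-C3 has covered 26% of the way to its product bond order. C1-C3 and C4-C5 are about equally far along at the transition state of the methyl-bearing carbon at unsubstituted carbon path. The transition state is early in both paths.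

With both saddle points described, the barriers can be set side by side. In the calculation, the barrier in electronic energy above the separated molecules at ωB97M-V/def2-TZVP//B3LYP-D3(BJ)/def2-SVP in the gas phase of the methyl-bearing carbon at substituted carbon path and that of the methyl-bearing carbon at unsubstituted carbon path lie 0.7 kcal/mol apart, which counts as about the same. The methyl-bearing carbon at substituted carbon path and the methyl-bearing carbon at unsubstituted carbon path lie too close to name a winner.

The charges at the saddle points offer a further comparison. The two paths are about the same in the charge on C4 and the charge on C1, all at the transition state. The alkene carbons are the atoms left to compare. The calculation places 0.03 e on C3 at the transition state of the methyl-bearing carbon at substituted carbon path, beside -0.20 e on C5. The rival path has -0.18 e on C5 at the transition state of the methyl-bearing carbon at unsubstituted carbon path, beside 0.00 e on C3.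

The two ring products can be compared as well. For these, the reaction energy in electronic energy between the separate, relaxed molecules of the two sides at ωB97M-V/def2-TZVP//B3LYP-D3(BJ)/def2-SVP in the gas phase on the methyl-bearing carbon at unsubstituted carbon path, -77.3 kcal/mol, and that on the methyl-bearing carbon at substituted carbon path, -78.1 kcal/mol, are about the same. One further comparison uses the method that supplied the geometries. The barrier in electronic energy above the separated molecules at B3LYP-D3(BJ)/def2-SVP in the gas phase on the methyl-bearing carbon at unsubstituted carbon path, 3.8 kcal/mol, and that on the methyl-bearing carbon at substituted carbon path, 3.3 kcal/mol, are about the same.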